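Student: When someone quotes the barrier of this cycloaddition, which number do they mean?

Tutor: Look at the two molecules before any number. The diene `[CH2:7]=[CH:6][C:8](=[CH2:4])F` carries a fluorine on C8, an inner carbon, and its two ends C4 and C7 are plain methylene groups. The alkene `CN(C)/[CH:9]=[CH:5]/C=O` has a dimethylamino group on C9 and an aldehyde group on C5. Two bonds form, C7-C9 and C4-C5, and the product `CN(C)[C@H:9]1[CH2:7][CH:6]=[C:8](F)[CH2:4][C@@H:5]1C=O` is a ring of six atoms. C6-C8 rises to a double bond that keeps the fluorine, while C7-C6 drops to a single bond, as does C8-C4, as does C9-C5.

A forecaster who saw the structures alone reasoned that the amino group on C9 would cancel much of what the aldehyde does for the alkene. It thought the fluorine would help the diene only mildly. The forecaster also reasoned that the diene would have to reach its cisoid shape, so it expected a climb above that of an ordinary acrolein cycloaddition. For the reaction energy the forecaster argued that trading pi bonds for sigma bonds should release much energy, and that losing the conjugation of the alkene should take some of it back.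

Now a convention is needed: what follows is electronic energy at ωB97M-V/def2-TZVP on geometries from B3LYP-D3(BJ)/def2-SVP in the gas phase wherever nothing else is named, with each barrier counted from the separated molecules. For the endo saddle point, with the aldehyde group s-cis to the reacting double bond beside it, the calculation gives a 28.5 kcal/mol barrier in electronic energy above the separated molecules at ωB97M-V/def2-TZVP//B3LYP-D3(BJ)/def2-SVP in the gas phase. On the height of this climb, the blind forecast of 27.0 kcal/mol for the barrier in electronic energy above the separated molecules at ωB97M-V/def2-TZVP//B3LYP-D3(BJ)/def2-SVP in the gas phase lies 1.5 kcal/mol under the calculated value and counts as a hit. Across the whole step the two sides are linked by a reaction energy in electronic energy between the separate, relaxed molecules of the two sides at ωB97M-V/def2-TZVP//B3LYP-D3(BJ)/def2-SVP in the gas phase that comes to -32.7 kcal/mol. The blind forecast of -32.0 kcal/mol for the reaction energy in electronic energy between the separate, relaxed molecules of the two sides at ωB97M-V/def2-TZVP//B3LYP-D3(BJ)/def2-SVP in the gas phase lies 0.7 kcal/mol over the calculated value and counts as a hit.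

That was the bare electronic energy, and the same saddle point has other numbers. Zero-point energy is the vibrational energy that a molecule keeps even in its lowest state. With it included one finds a 29.9 kcal/mol barrier in electronic energy with zero-point energy above the separated molecules at ωB97M-V/def2-TZVP//B3LYP-D3(BJ)/def2-SVP in the gas phase. Next in line is the enthalpy: going from electronic energy to enthalpy at B3LYP-D3(BJ)/def2-SVP in the gas phase moves the barrier, counted from the separated molecules, by 0.3 kcal/mol, which counts as about the same. The step to free energy is a different matter: going from electronic energy to free energy (harmonic, 1 atm) at B3LYP-D3(BJ)/def2-SVP in the gas phase raises the barrier, counted from the separated molecules, by 15.5 kcal/mol. With the low modes treated after Grimme and the standard state changed, the optimised structures yield a 42.3 kcal/mol barrier in free energy (low modes after Grimme, 1 M) above the separated molecules at ωB97M-V/def2-TZVP//B3LYP-D3(BJ)/def2-SVP in the gas phase.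

The remaining choice is where the count begins. The two partners can form a complex on their way in, and from there the same saddle point shows a 29.9 kcal/mol barrier in electronic energy above the complex of the two partners at ωB97M-V/def2-TZVP//B3LYP-D3(BJ)/def2-SVP in the gas phase.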